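In the ylide `C=C/[CH:5]=[N+:6](\[CH2-:7])C` the three atoms C5, N6 and C7 carry a vinyl group on C5, a methyl group on N6 and a bare methylene end at C7. The alkene `[CH2:4]=[CH:1]CC#N` has a cyanomethyl group on C1 and a methylene end at C4. Drawn as a whole, the reaction is `C=C/[CH:5]=[N+:6](/C)[CH2-:7].N#CC[CH:1]=[CH2:4]>>C=C[C@@H:5]1[N:6](C)[CH2:7][C@H:1](CC#N)[CH2:4]1`, and C5-C4 and C7-C1 form in it. The product holds a five-membered ring of four carbons and one nitrogen. The second member of the pair starts from the ylide `[CH2-:7]/[N+:6](C)=[CH:5]\[C:8](C)=O` and the same alkene. Its acetyl group stands where the vinyl member has its vinyl group, with the carbonyl carbon C8 joined to C5. The one change sits directly on C5, an atom that gains a bond.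

Working from the structures, the forecaster reasoned that the barrier would depend on how readily the ylide gives up electron density to the alkene. The forecaster argued that the acetyl group would pull the negative charge of the ylide onto its carbonyl. That should stabilize the dipole and lower its donor orbital, and it should leave C5 a poorer nucleophilic end. The vinyl group was thought to spread the charge with no electronegative atom to hold it, and C5 should stay a good nucleophilic centre there. The forecaster concluded that the vinyl member would have the lower barrier. It also guessed a size for the gap between the two barriers.

Unless the sentence names something else, read every energy as electronic energy at ωB97M-V/def2-TZVP on geometries from B3LYP-D3(BJ)/def2-SVP in the gas phase and every barrier as measured from the separated molecules. The blind forecast that the vinyl member would have the lower barrier holds: the barrier in electronic energy above the separated molecules at ωB97M-V/def2-TZVP//B3LYP-D3(BJ)/def2-SVP in the gas phase for the vinyl member, -0.7 kcal/mol, is lower than that for the acetyl member, 4.0 kcal/mol. As for the size of the gap, the blind forecast of 2.5 kcal/mol for the gap by which the vinyl member would lie below the other, both barriers taken in electronic energy above the separated molecules at ωB97M-V/def2-TZVP//B3LYP-D3(BJ)/def2-SVP in the gas phase, came out 2.2 kcal/mol too small. For the change on C5, the calculation finds that the barrier in electronic energy above the separated molecules at ωB97M-V/def2-TZVP//B3LYP-D3(BJ)/def2-SVP in the gas phase of the vinyl member lies 4.7 kcal/mol below that of the acetyl member. A second pair of barriers stands beside these: the barrier in electronic energy above the separated molecules at B3LYP-D3(BJ)/def2-SVP in the gas phase for the vinyl member, -2.9 kcal/mol, is lower than that for the acetyl member, -0.2 kcal/mol.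

The transition states come next. Bond orders are Wiberg bond orders in the IAO basis and charges are IAO charges, at B3LYP-D3(BJ)/def2-SVP. The bond that reaches the changed atom C5 is the one to ask about at this point. The two members are about the same in the C5-C4 distance and the charge on C1, all at the transition state. Attention moves to the other new bond, at the opposite end of the ylide. C7-C1 at the transition state of the vinyl member, 2.36 Å, is longer than that bond at the transition state of the acetyl member, 2.26 Å. Inside the vinyl member, C7-C1 at the transition state of the vinyl member, 2.36 Å, is shorter than C5-C4, 2.48 Å, and at the transition state of the vinyl member, C7-C1 and C5-C4 are about equally far along. Inside the acetyl member, C5-C4 at the transition state of the acetyl member, 2.47 Å, is longer than C7-C1, 2.26 Å. The transition state is early in both members. The step ends at the closed ring, and the reaction energy in electronic energy between the separate, relaxed molecules of the two sides at ωB97M-V/def2-TZVP//B3LYP-D3(BJ)/def2-SVP in the gas phase for the vinyl member, -70.7 kcal/mol, is lower than that for the acetyl member, -57.9 kcal/mol.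

On the changed atom itself, the charge on C5 at the transition state of the acetyl member, -0.18 e, is more negative than that at the transition state of the vinyl member, -0.11 e. On C4, its partner in the new bond, the charge on C4 at the transition state of the acetyl member, -0.29 e, is more positive than that at the transition state of the vinyl member, -0.33 e. The reacting atom left to look at is C7, the methylene end of the ylide. The charge on C7 at the transition state of the vinyl member, -0.26 e, is more negative than that at the transition state of the acetyl member, -0.21 e. How do the barrier and the charge on C7 go in this pair?

In this pair the lower barrier in electronic energy above the separated molecules at ωB97M-V/def2-TZVP//B3LYP-D3(BJ)/def2-SVP in the gas phase goes with the more negative charge on C7 at the transition state.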